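Question: what happens to the atoms of the two molecules in `C=C/[CH:3]=[N+:8](/C)[O-:7].C[C:1]([N+](=O)[O-])=[CH2:4]>>C=C[C@H:3]1[N:8](C)[O:7][C@:1](C)([N+](=O)[O-])[CH2:4]1`, and what barrier does the calculation give for this step?

As drawn, from left to right, this step is a 1,3-dipolar cycloaddition of a nitrone to an alkene.

In the nitrone, C3 carries one hydrogen and a vinyl group and is doubly bonded to N8. N8 carries a methyl group and O7; as drawn, N8 holds a formal positive charge and O7 a formal negative charge. In the alkene, C1 carries a methyl group and a nitro group, and its double bond runs to C4, a methylene end with two hydrogens. The nitro group therefore stands directly on a reacting carbon of the alkene, and the vinyl group stands directly on the reacting carbon of the nitrone.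

The chain C3, N8, O7 of the nitrone has C3 and O7 as its ends, and the alkene offers C4 and C1. Two bonds form: C3-C4 joins the nitrone carbon to the methylene end, and O7-C1 joins the nitrone oxygen to the carbon that bears the nitro group. C3-N8 drops to a single bond, and C4-C1 drops to a single bond. At the saddle point the five reacting atoms form a ring, and the transition state is endo.

The product holds a new five-membered ring, closed by the two new bonds, with N8 and O7 neutral as drawn. In it, C3 bears a hydrogen and the vinyl group, C1 bears the methyl and nitro groups, and each of these two carbons is a stereocentre.

Barriers from the separated molecules, in electronic energy, in the gas phase, on geometries optimised at B3LYP-D3(BJ)/def2-SVP. The barrier of this step: 11.0 kcal/mol at M06-2X/def2-TZVP; 9.8 kcal/mol at ωB97M-V/def2-TZVP; the move, -1.2 kcal/mol. In its class, 299 steps computed alike, the same change comes to -0.7 kcal/mol in the median and to between -1.3 kcal/mol and -0.2 kcal/mol in eight of ten: this step lies inside that span. What to allow for on a next step of this class computed alike: 0.6 kcal/mol around the barrier at M06-2X/def2-TZVP with the class's median added, as in eight of ten or more of these steps. For this step the sum is 10.3 kcal/mol and the barrier at ωB97M-V/def2-TZVP 9.8 kcal/mol: 0.5 kcal/mol apart, within the allowance; with nothing added the two barriers lie 1.2 kcal/mol apart; this step is one of the 299 steps counted.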